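`CCC(=O)c1cccc(-[n:1]2[n:5][n:3][c:2](C)[n:4]2)c1`

Bonds to account for: no new bond forms in this step, and two ring bonds break, C2-N3 and N1-N5. The whole step with its labels is `CCC(=O)c1cccc(-[n:1]2[n:5][n:3][c:2](C)[n:4]2)c1>>CCC(=O)c1cccc([N-:1][N+:4]#[C:2]C)c1.[N:5]#[N:3]`.

The reactant is `CCC(=O)c1cccc(-n2nnc(C)n2)c1`, and with labels it reads `CCC(=O)c1cccc(-[n:1]2[n:5][n:3][c:2](C)[n:4]2)c1`. It has two rings joined by a single bond. One is a benzene ring. The other is a tetrazole, a five-membered ring of four nitrogens and one carbon. Going round it from the nitrogen that bears the benzene ring, the atoms run N1, N5, N3, C2, N4, and back to N1. Only two atoms of this ring carry a substituent: N1 has the benzene ring and C2 has a methyl group. N5, N3 and N4 carry nothing.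

The benzene ring has a second substituent, a propanoyl group, which is a ketone carbonyl with an ethyl chain on it. It stands meta to N1: one ring carbon lies between the carbon bearing N1 and the carbon bearing the carbonyl. None of the atoms of this group is a labelled atom.

Once both bonds are cut, N5 and N3, neighbours in the ring, leave as `[N:5]#[N:3]`, dinitrogen, with N5-N3 drawn as a triple bond. The other three labelled atoms stay behind as an open chain, N1 to N4 to C2, in `CC#[N+][N-]c1cccc(C(=O)CC)c1`, labelled `CCC(=O)c1cccc([N-:1][N+:4]#[C:2]C)c1`. Here C2-N4 is drawn as a triple bond, N4 carries a formal positive charge and N1 a formal negative one, which makes this a nitrile imine. The methyl group stays on C2, now the carbon end of the chain. The benzene ring stays on N1, now the charged nitrogen end, and the propanoyl group is still meta to it.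

A card of this reaction's class is counted over 39 reactions that we have computed ourselves, each with a path that joins its two ends; each is, as drawn, a loss of dinitrogen from a 2,5-disubstituted tetrazole to a nitrile imine; all of them have an acceptor group, an alkyl group or a substituted alkyl group as their varied group; of this reaction the same holds, and the card was counted without it. A barrier counts from the minimum at the reactant end of the path; all energies are electronic, at ωB97M-V/def2-TZVP//B3LYP-D3(BJ)/def2-SVP in the gas phase. Eight of ten barriers of the card lie between 45.7 kcal/mol and 52.9 kcal/mol; the median, 51.5 kcal/mol, is the estimate for this reaction. With each member left out in turn, the median of the others misses its barrier by 2.3 kcal/mol on the mean and comes within two kcal/mol for 79% of them. For this reaction the calculation gives a barrier of 45.6 kcal/mol. This barrier lies at the lower edge of the span in which eight of ten of the card's barriers lie. At 5.9 kcal/mol too high, the estimate's miss is larger than the card's mean error of 2.3 kcal/mol. At the saddle point, C2-N3: between 1.78 Å and 1.83 Å in eight of ten of the card's reactions, 1.81 Å in their median, which is the estimate, 1.77 Å in the calculation, 0.04 Å apart; N1-N5: between 2.13 Å and 2.26 Å in eight of ten of the card's reactions, 2.16 Å in their median, which is the estimate, 2.18 Å in the calculation, 0.02 Å apart. The saddle point is late, judged by how far the bond changes have come.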